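Start with what the forecaster could see, and what was hidden. You have the same view: the drawn structures, the list of bonds that change, and the question. No energy, no length and no bond order from the calculation was available. The starting molecule is `N[N:6]1CO[CH2:9][O:3][CH2:5]1`, a six-membered ring that holds one nitrogen and two oxygens, with an amino group on N6. The products are `N[N:6]1CO[CH2:9]1`, a four-membered ring, and `[O:3]=[CH2:5]`.

Which bonds have to move? C9-O3 breaks. C5-N6 breaks. C9-N6 forms, and that closes the small ring. C5 and O3 leave joined to each other, and C5-O3 rises to a double bond. All four reacting atoms, N6, C5, O3 and C9, make up the ring of four atoms at the saddle point.

How did the forecaster go on from there? The forecaster pictured a cyclic shuffle of electrons around those four centres, with the lone pair on N6 pushing toward C9 as C9 lets go of O3. It reasoned that the orbitals in such an array could not all overlap well at once, and that the new bond would have to be made while two others were being stretched. A costly barrier was therefore expected, of the kind the forecaster thought typical for four-centre bond shuffles. The forecaster judged the reaction to be uphill, and it inferred that the saddle point should lie toward the products. Both breaking bonds were expected to be considerably stretched there.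

Now to the computed structure, geometry before anything else. Take C9-O3, the bond from the methylene carbon to the departing oxygen. The optimised path begins with a C9-O3 distance of 1.42 Å at the reactant end of the path and reaches a C9-O3 distance of 2.23 Å at the transition state. The forecast of 1.95 Å for C9-O3 came out 0.28 Å too short.

What about the other breaking bond? For C5-N6 the calculation finds a C5-N6 distance of 1.44 Å at the reactant end of the path, followed by a C5-N6 distance of 1.54 Å at the transition state. On this length, the forecast of 2.05 Å for C5-N6 came out 0.51 Å too long.

The forming bond completes the set: the saddle point shows a C9-N6 distance of 1.95 Å, and the closed ring ends with a C9-N6 distance of 1.47 Å at the product end of the path.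

How far has each bond come in electronic terms? A word on the measure: bond orders are Wiberg bond orders in the IAO basis and charges are IAO charges, at B3LYP-D3(BJ)/def2-SVP. By that count, C9-O3 has made 67% of its change in bond order at the transition state, while C9-N6 has made 46% of its change in bond order. Then the bond that you just saw in the geometry: C5-N6 has made 21% of its change in bond order. You can set the two breaking bonds side by side, because the bond order of C5-N6 at the transition state, 0.82, is larger than that of C9-O3, 0.31. As for the sequence, along the path C9-O3 changes before C5-N6, and the path runs in one stage. The departing pair of atoms already shows a C5-O3 bond order of 1.22 at the transition state.

Where on the way from reactant to products does the saddle point then stand? On average the three forming and breaking bonds stand at 45% of their change in bond order. Concerning its position, the blind forecast that the transition state would be late does not hold: the saddle point is central.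

Do the charges move along with this? O3 goes from O3 with a charge of -0.43 e at the reactant end of the path to O3 with a charge of -0.62 e at the transition state. N6 goes from N6 with a charge of -0.19 e at the reactant end of the path to N6 with a charge of -0.06 e at the transition state.

Only the energies remain, and you need the convention for them: what follows is electronic energy at ωB97M-V/def2-TZVP on geometries from B3LYP-D3(BJ)/def2-SVP in the gas phase wherever nothing else is named, with each barrier counted from the minimum at the reactant end of the path. The two ends of the path are separated by a reaction energy of 32.0 kcal/mol in electronic energy between the minima at the two ends of the path at ωB97M-V/def2-TZVP//B3LYP-D3(BJ)/def2-SVP in the gas phase. How high is the climb? The computed path has a barrier of 83.8 kcal/mol in electronic energy above the minimum at the reactant end of the path at ωB97M-V/def2-TZVP//B3LYP-D3(BJ)/def2-SVP in the gas phase. The blind forecast of 62.0 kcal/mol for the barrier in electronic energy above the minimum at the reactant end of the path at ωB97M-V/def2-TZVP//B3LYP-D3(BJ)/def2-SVP in the gas phase came out 21.8 kcal/mol too low.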